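`CO[c:9]1[cH:6][cH:2]o[cH:7]1.C/[N:4]=[CH:5]/c1ccoc1`

On the board we need two new bonds, C7-C5 and C2-N4, in `CO[c:9]1[cH:6][cH:2]o[cH:7]1.C/[N:4]=[CH:5]/c1ccoc1>>CO[C:9]1=[CH:6][C@@H:2]2O[C@H:7]1[C@H:5](c1ccoc1)[N:4]2C`. The drawing marks no bond as lost outright, so let us walk through what changes around those two. In the five-membered ring, C7-C9 drops to a single bond, C6-C2 drops to a single bond, and C9-C6 rises to a double bond. In the other molecule, C5-N4 drops to a single bond. C7 and C2 are the two carbons joined to the ring oxygen, so the new bonds span that ring across the oxygen. The methoxy group stays on C9, the methyl group stays on N4, and the second oxygen ring stays on C5.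

The step drawn here, read from left to right, is a hetero-Diels-Alder reaction of a diene with a heterodienophile.

We take the saddle point and the minima on both sides as optimised at B3LYP-D3(BJ)/def2-SVP, and every other level is a single point on those geometries. At the saddle point the reacting atoms form a ring of six atoms, and the shape is endo. So what do we want to ask? How high is the barrier at the geometry's own level? How far does that number differ at the other levels we have? Which sign does the reaction energy take at each of them?

What follows is electronic energy at B3LYP-D3(BJ)/def2-SVP in the gas phase, with each barrier counted from the separated molecules, wherever nothing else is named. The step has a barrier of 21.6 kcal/mol above the separated molecules, in electronic energy at B3LYP-D3(BJ)/def2-SVP in the gas phase. Now we turn to the single points, and the calculation gives a barrier of 34.0 kcal/mol above the separated molecules, in electronic energy at B3LYP/6-31G(d)//B3LYP-D3(BJ)/def2-SVP in the gas phase. Next on the board we write a barrier of 33.8 kcal/mol above the separated molecules, in electronic energy at B3LYP/def2-SVP//B3LYP-D3(BJ)/def2-SVP in the gas phase. The next pair of levels opens with a barrier of 21.4 kcal/mol above the separated molecules, in electronic energy at M06-2X/6-31G(d)//B3LYP-D3(BJ)/def2-SVP in the gas phase. Its partner brings a barrier of 25.4 kcal/mol above the separated molecules, in electronic energy at M06-2X/def2-TZVP//B3LYP-D3(BJ)/def2-SVP in the gas phase. The list closes with a barrier of 17.9 kcal/mol above the separated molecules, in electronic energy at PBE0-D3(BJ)/def2-SVP//B3LYP-D3(BJ)/def2-SVP in the gas phase.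

Now the reaction energies, in the same order. We begin from the geometry's own level, with a reaction energy that comes to -2.9 kcal/mol between the separate, relaxed molecules of the two sides, in electronic energy at B3LYP-D3(BJ)/def2-SVP in the gas phase. Beside it we write a reaction energy that comes to 7.0 kcal/mol between the separate, relaxed molecules of the two sides, in electronic energy at B3LYP/6-31G(d)//B3LYP-D3(BJ)/def2-SVP in the gas phase. Then comes a reaction energy that comes to 7.7 kcal/mol between the separate, relaxed molecules of the two sides, in electronic energy at B3LYP/def2-SVP//B3LYP-D3(BJ)/def2-SVP in the gas phase. The next line holds a reaction energy that comes to -8.9 kcal/mol between the separate, relaxed molecules of the two sides, in electronic energy at M06-2X/6-31G(d)//B3LYP-D3(BJ)/def2-SVP in the gas phase. Under it stands a reaction energy that comes to -4.2 kcal/mol between the separate, relaxed molecules of the two sides, in electronic energy at M06-2X/def2-TZVP//B3LYP-D3(BJ)/def2-SVP in the gas phase. The column ends with a reaction energy that comes to -11.9 kcal/mol between the separate, relaxed molecules of the two sides, in electronic energy at PBE0-D3(BJ)/def2-SVP//B3LYP-D3(BJ)/def2-SVP in the gas phase.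

Let us now hold the barriers against the geometry's own level, one at a time. From B3LYP-D3(BJ)/def2-SVP to B3LYP/6-31G(d)//B3LYP-D3(BJ)/def2-SVP the barrier, counted from the separated molecules, rises by 12.4 kcal/mol; both barriers are in electronic energy in the gas phase. Turning to the next pair, from B3LYP-D3(BJ)/def2-SVP to M06-2X/6-31G(d)//B3LYP-D3(BJ)/def2-SVP the barrier, counted from the separated molecules, moves by 0.2 kcal/mol: the two values count as about the same; both barriers are in electronic energy in the gas phase. For its partner, from B3LYP-D3(BJ)/def2-SVP to M06-2X/def2-TZVP//B3LYP-D3(BJ)/def2-SVP the barrier, counted from the separated molecules, rises by 3.8 kcal/mol; both barriers are in electronic energy in the gas phase. For the remaining level, from B3LYP-D3(BJ)/def2-SVP to PBE0-D3(BJ)/def2-SVP//B3LYP-D3(BJ)/def2-SVP the barrier, counted from the separated molecules, falls by 3.7 kcal/mol; both barriers are in electronic energy in the gas phase. What does the dispersion term contribute to the barrier? At B3LYP-D3(BJ)/def2-SVP, in electronic energy, the D3(BJ) dispersion term lowers the barrier, counted from the separated molecules, by 12.2 kcal/mol.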